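In `C/[C:9](O)=[C:4](\N)[O:8][CH:3]=O>>C[C:9](O)([CH:3]=O)[C:4](N)=[O:8]`, what has to happen at the labelled atoms?

C9-C3 has to be made and C3-O8 has to be broken. A carbon-carbon bond forms, a carbon-oxygen bond breaks, a carbon-oxygen single bond becomes a double bond and a carbon-carbon double bond becomes a single bond: this pattern the step shares with the other members of its class, steps that start from one molecule, all from a public data set, all recomputed alike. The class takes in which changing bonds share an atom and leaves out all else in a structure; in size the members go up to 10 non-hydrogen atoms.

The reactant is an open chain built around the double bond between C4 and C9. C9 carries a methyl group and a hydroxyl group. C4 carries an amino group and O8, the single-bonded oxygen that links C4 to C3. C3 is the carbon of a formyl group, which makes the reactant a formate ester of an enol. As drawn, the methyl group and the amino group stand on the same side of the double bond, and the hydroxyl group and O8 share the other side. Along the chain, C3 lies three bonds from C9, through O8 and C4. The formyl group passes from O8 to C9, C4-O8 rises to a double bond, and C4-C9 drops to a single bond. At the saddle point the reacting atoms C9, C4, O8 and C3 form a ring of four atoms. The product has C9 as a saturated carbon bearing the methyl group, the hydroxyl group, the formyl group and C4, and C4 is now the carbonyl carbon of a primary amide.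

Counted from the minimum at the reactant end of the path: electronic energies, gas phase, geometries from B3LYP-D3(BJ)/def2-SVP throughout. At M06-2X/def2-TZVP this step's barrier is 40.5 kcal/mol, at ωB97M-V/def2-TZVP 39.4 kcal/mol: a move by -1.1 kcal/mol. Among the 82 steps of its class computed alike the median move is -3.0 kcal/mol; between -3.8 kcal/mol and -1.1 kcal/mol lie eight of ten: this step lies at the upper edge of that span. For a next step of this class computed alike, add the class's median to its barrier at M06-2X/def2-TZVP and allow 1.9 kcal/mol either way for the barrier at ωB97M-V/def2-TZVP: the sum lay that near in eight of ten or more of the steps counted. Taken as it is, this step's barrier at M06-2X/def2-TZVP misses the one at ωB97M-V/def2-TZVP by 1.1 kcal/mol; with the median added the sum reads 37.5 kcal/mol and misses by 1.9 kcal/mol: within the allowance; on this step the median added makes the miss larger, not smaller. This step belongs to the 82 steps counted.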